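`Clc1ccc([C:7]#[N+:5][S-:8])cc1.C[C:2]#[C:6]Br`

In the reactant of each member an aryl group sits on C7, which is triply bonded to N5, and N5 in turn carries S8. The partner, `C[C:2]#[C:6]Br`, has a methyl group on C2 and a bromine atom on C6, with C2 and C6 joined by a triple bond. The 4-chlorophenyl member stands for the whole series: `Clc1ccc([C:7]#[N+:5][S-:8])cc1.C[C:2]#[C:6]Br>>C[c:2]1[s:8][n:5][c:7](-c2ccc(Cl)cc2)[c:6]1Br`. Two bonds form in this step, C7-C6 and S8-C2. The first joins the carbon with the aryl group to the carbon with the bromine, and the second joins the sulfur to the carbon with the methyl group. C7-N5 and C6-C2 are drawn as triple bonds in the reactants and as ring bonds in the product. The product, `Cc1snc(-c2ccc(Cl)cc2)c1Br`, carries a ring of five atoms: sulfur, nitrogen and three carbons. The aryl group and the bromine end up on neighbouring ring carbons.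

The members differ in one place, the group on C7, and the atoms that react are the same throughout. The halogen on that aryl group is the variable. In `[S-:8][N+:5]#[C:7]c1ccc(Cl)cc1`, the 4-chlorophenyl member, and `Fc1ccc([C:7]#[N+:5][S-:8])cc1`, the 4-fluorophenyl member, it stands on the ring carbon opposite the one bonded to C7. In `Fc1ccccc1[C:7]#[N+:5][S-:8]`, the 2-fluorophenyl member, and `[S-:8][N+:5]#[C:7]c1ccccc1Cl`, the 2-chlorophenyl member, it stands on the ring carbon next to the one bonded to C7. Read by element instead, the two fluorine members form one pair and the two chlorine members the other. Two questions are open. How high is the barrier in each member? And which grouping, by place or by element, appears in those heights?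

For the energies that now enter, unless something else is named, an energy here is an electronic energy at ωB97M-V/def2-TZVP on geometries from B3LYP-D3(BJ)/def2-SVP in the gas phase, and a barrier is counted from the separated molecules. In rising order of the barrier in electronic energy above the separated molecules at ωB97M-V/def2-TZVP//B3LYP-D3(BJ)/def2-SVP in the gas phase: the 2-chlorophenyl member, 11.8 kcal/mol, and the 2-fluorophenyl member, 12.2 kcal/mol, and the 4-chlorophenyl member, 12.5 kcal/mol, and the 4-fluorophenyl member, 12.5 kcal/mol, about the same. The series as a whole spans a range of 0.7 kcal/mol between the lowest and the highest value of the barrier in electronic energy above the separated molecules at ωB97M-V/def2-TZVP//B3LYP-D3(BJ)/def2-SVP in the gas phase in the series.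

Which other quantity changes from member to member along with the barrier? Now the reaction energies, the difference between the two separate reactants and the finished ring. In rising order of the reaction energy in electronic energy between the separate, relaxed molecules of the two sides at ωB97M-V/def2-TZVP//B3LYP-D3(BJ)/def2-SVP in the gas phase: the 2-fluorophenyl member, -89.9 kcal/mol, and the 4-chlorophenyl member, -89.6 kcal/mol, and the 2-chlorophenyl member, -89.5 kcal/mol, and the 4-fluorophenyl member, -89.3 kcal/mol, about the same.

The next quantity is a length. C7-C6 is the new bond at the carbon that carries the varied aryl group. What separates these two atoms at the saddle point? The optimised structures have C7-C6 measuring 2.38 Å at the transition state of the 4-chlorophenyl member and C7-C6 measuring 2.37 Å at the transition state of the 2-fluorophenyl member. The remaining two have C7-C6 measuring 2.36 Å at the transition state of the 2-chlorophenyl member and C7-C6 measuring 2.37 Å at the transition state of the 4-fluorophenyl member.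

For the bonding that comes next, charges are IAO charges and bond orders are Wiberg bond orders in the IAO basis, at B3LYP-D3(BJ)/def2-SVP. How far along the path does the saddle point stand? The transition state is early in all four members. In terms of the new bonds, on average the two forming bonds stand at 18% of their change in bond order at the transition state of the 4-chlorophenyl member, and on average the two forming bonds stand at 18% of their change in bond order at the transition state of the 2-fluorophenyl member. Likewise, on average the two forming bonds stand at 18% of their change in bond order at the transition state of the 2-chlorophenyl member, and on average the two forming bonds stand at 18% of their change in bond order at the transition state of the 4-fluorophenyl member.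

Which of the two new bonds has come further? S8-C2 and C7-C6 are about equally far along at the transition state of the 4-chlorophenyl member, and at the transition state of the 2-fluorophenyl member, S8-C2 and C7-C6 are about equally far along. S8-C2 and C7-C6 are about equally far along at the transition state of the 2-chlorophenyl member, and at the transition state of the 4-fluorophenyl member, S8-C2 and C7-C6 are about equally far along. How evenly do the bonds change in each member? The calculation assigns a synchronicity of 0.94 at the transition state of the 4-chlorophenyl member and a synchronicity of 0.95 at the transition state of the 2-fluorophenyl member. The remaining two receive a synchronicity of 0.95 at the transition state of the 2-chlorophenyl member and a synchronicity of 0.94 at the transition state of the 4-fluorophenyl member.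

The last quantity is the charge on the two carbons of the partner, where the members can be set side by side. The carbon bearing the bromine holds -0.26 e on C6 at the transition state of the 4-chlorophenyl member and -0.25 e on C6 at the transition state of the 2-fluorophenyl member. In the remaining two it holds -0.25 e on C6 at the transition state of the 2-chlorophenyl member and -0.26 e on C6 at the transition state of the 4-fluorophenyl member. The carbon bearing the methyl group holds -0.02 e on C2 at the transition state of the 4-chlorophenyl member and -0.01 e on C2 at the transition state of the 2-fluorophenyl member. In the remaining two it holds -0.01 e on C2 at the transition state of the 2-chlorophenyl member and -0.02 e on C2 at the transition state of the 4-fluorophenyl member.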